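`CCC[NH2+:4][BH3-:6].C1CC1[CH:1]=[O:9]>>CCC[NH:4][BH2:6].C1CC1[CH2:1][OH:9]`

`CCC[NH2+:4][BH3-:6].COC[CH:1]=[O:9]>>CCC[NH:4][BH2:6].COC[CH2:1][OH:9]`

The pair shown is made of two reactions of a single class: from left to right as drawn, a transfer of two hydrogens from an amine borane to a carbonyl group each time.

Both reactions start from one and the same amine borane. It has a propyl chain on N4, N4 carries H4 and is bonded to B6, and B6 carries H6; it is drawn with a plus charge on N4 and a minus charge on B6. Both reactions also end in the same aminoborane, drawn with those two formal charges gone. The other molecule on the left-hand side is an aldehyde, with C1 doubly bonded to O9. On the right-hand side it is a primary alcohol. Reading across the two sides, H4-O9 is a new bond and H6-C1 is a new bond. H4-N4 breaks and B6-H6 breaks. C1-O9 drops to a single bond.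

The one thing changed is the group on C1. In the cyclopropyl member it is a cyclopropyl group, joined to C1 directly through a ring carbon. That ring has three carbons. In the methoxymethyl member it is a methoxymethyl group, joined to C1 through its methylene carbon, with the ether oxygen two bonds from C1. On each side of each reaction the group sits on C1, an atom whose bonds change: on the aldehyde carbon at the left, on the alcohol carbon at the right.

A reaction energy is, for both members, the difference between the separate, relaxed molecules of the two sides, left-hand side subtracted from right-hand side; a difference of 1.0 kcal/mol or less is too close to call; above that, the lower reaction energy is the more negative or less positive one; what is compared throughout is the electronic reaction energy at B3LYP-D3(BJ)/def2-SVP; the structures of reactants and products were optimised once, in the gas phase, and both media use them.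

In the gas phase the cyclopropyl member shows a reaction energy of -17.4 kcal/mol, the methoxymethyl member one of -24.9 kcal/mol, so that the methoxymethyl member lies 7.5 kcal/mol lower.

In a conductor-like polarizable continuum model of acetonitrile, -8.3 kcal/mol is computed as the reaction energy of the cyclopropyl member, -14.3 kcal/mol as that of the methoxymethyl member, so that the methoxymethyl member lies 6.0 kcal/mol lower.

The difference, the methoxymethyl member's reaction energy less the cyclopropyl member's, is what a formal exchange would cost or give: the methoxymethyl member's reaction forwards together with the cyclopropyl member's backwards.

From the gas phase to the conductor-like model of acetonitrile, +9.1 kcal/mol is the shift of the cyclopropyl member's reaction energy and +10.6 kcal/mol that of the methoxymethyl member's; the difference was -7.5 kcal/mol and becomes -6.0 kcal/mol: a change of 1.5 kcal/mol.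

In this class, where 271 pairs of 249 reactions are counted, the median shift of a reaction energy is 10.4 kcal/mol in size, the median change of a difference 0.6 kcal/mol; eight in ten differences change by 1.3 kcal/mol or less; a lower member is named in the gas phase in 198 pairs; in the conductor-like model of acetonitrile that member stays lower in 183, gives way in 1, and the call is too close in 14; that count includes this pair.

For one more pair from the class, the difference in the gas phase is kept as the estimate in the conductor-like model of acetonitrile, with 1.3 kcal/mol either way covering eight cases out of ten; the lower member stays the lower in 183 of 198 pairs that can be ranked; one reaction energy alone shifts by 10.4 kcal/mol in the median, at least double the 0.6 kcal/mol of a difference; whether the continuum model is right in itself, these counts do not say.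

This pair: a change of 1.5 kcal/mol in the difference, outside the 1.3 kcal/mol that covers eight pairs in ten; the ranking is the same both times: the methoxymethyl member lies lower in the gas phase and in the conductor-like model of acetonitrile.

How often such an estimate holds was counted on some computed cases of the class; for further cases it may hold less often.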